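The forecaster could see the structures, the bonds that change, the level and the medium, and it could see no number of the calculation. The reaction as drawn is `O=[c:4]1[o:3][n:1][c:5](-[c:7]2ccccc2Cl)[o:2]1>>O=[C:4]=[O:3].Clc1cccc[c:7]1[N:1]=[C:5]=[O:2]`. The step drawn here, read from left to right, is a loss of carbon dioxide from a dioxazolone to an isocyanate (the Lossen type). The reactant is a five-membered ring built from C4, O3, N1, C5 and O2. C4 carries a further oxygen outside the ring as a carbonyl group, and C5 carries a benzene ring through C7. That benzene ring bears a chlorine on the carbon next to C7. The drawing has one bond forming and three breaking. C7-N1 forms, so the aryl group ends up on nitrogen. C7-C5 breaks and takes the aryl group off the ring carbon. N1-O3 breaks and C4-O2 breaks, so C4 departs with O3 and its carbonyl oxygen as carbon dioxide. The remaining fragment has N1 bonded to C7 and to C5, with C5 bonded to O2, which is the isocyanate. In the products C5-O2 and O3-C4 are drawn as double bonds.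

The forecaster pictured a single transition state with the ring coming apart and C7 migrating from C5 to N1. It reasoned that the weak N1-O3 bond should lead the motion. It expected electron density to gather on N1 as that bond stretched, and it reasoned that N1 would then pull the aryl group across, but it had the polarity backwards, since in a Lossen-type shift the group moves to a nitrogen that the departing oxygen leaves electron-poor. The forecaster argued that the weak nitrogen-oxygen bond and the concerted loss of a very stable small molecule should both help the barrier. It inferred a value for the barrier from these two points. At the transition state it expected N1-O3 to be well on its way to broken. C4-O2 should be stretched and only partly broken. C7-C5 should be modestly elongated, with C7 bridging toward N1. The bond-forming and bond-breaking events would be only partly advanced while the ring opening would be further along, and the forecaster concluded from this that the transition state would be central.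

The calculation can now speak to these points. What follows is free energy (low modes after Grimme, 1 atm) at B3LYP-D3(BJ)/def2-TZVP on geometries from B3LYP-D3(BJ)/def2-SVP in the gas phase wherever nothing else is named, with each barrier counted from the reactant at its lowest located minimum. The saddle point has a single imaginary frequency of 434i cm-1, and the path runs in one stage. The step as a whole comes with a reaction energy of -63.6 kcal/mol in free energy (low modes after Grimme, 1 atm) between the separate, relaxed molecules of the two sides at B3LYP-D3(BJ)/def2-TZVP//B3LYP-D3(BJ)/def2-SVP in the gas phase. How high the saddle point stands is the next question. Keeping the structures of the saddle point and of the minima on both sides as B3LYP-D3(BJ)/def2-SVP gave them, the barrier in free energy (low modes after Grimme, 1 atm) above the reactant at its lowest located minimum in the gas phase is 35.3 kcal/mol at B3LYP-D3(BJ)/def2-SVP, 34.4 kcal/mol at B3LYP-D3(BJ)/6-31G(d), 42.8 kcal/mol at M06-2X/def2-TZVP, 36.0 kcal/mol at ωB97X-D/6-311+G(d,p) and 30.8 kcal/mol at B3LYP-D3(BJ)/def2-TZVP. The blind forecast of 30.0 kcal/mol for the barrier in free energy (low modes after Grimme, 1 atm) above the reactant at its lowest located minimum at B3LYP-D3(BJ)/def2-TZVP//B3LYP-D3(BJ)/def2-SVP in the gas phase came out 0.8 kcal/mol too low, which counts as a hit.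

Geometry comes next, and the bond to the aryl group is the place to begin. The path starts with C7-C5 at 1.46 Å at the reactant end of the path, and the saddle point has C7-C5 at 1.53 Å at the transition state. The forecast of 1.70 Å for C7-C5 came out 0.17 Å too long. The ring bond at C4 is the next one to ask about. The path starts from C4-O2 at 1.38 Å at the reactant end of the path, and the saddle point shows C4-O2 at 2.10 Å at the transition state. The forecast of 1.65 Å for C4-O2 came out 0.45 Å too short. For the nitrogen-oxygen bond the same two points give N1-O3 at 1.40 Å at the reactant end of the path and N1-O3 at 1.93 Å at the transition state. The new bond to nitrogen stands at C7-N1 at 2.13 Å, and the product side has C7-N1 at 1.38 Å at the product end of the path. The imaginary mode adds its own view of these bonds. Of the stretching of the four forming and breaking bonds in the imaginary mode, N1-O3 makes up 43%. Of the stretching of the four forming and breaking bonds in the imaginary mode, C7-C5 makes up 1%.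

By bond order is meant the Wiberg bond order in the IAO basis, by charge the IAO charge, at B3LYP-D3(BJ)/def2-SVP. The path opens with O2 with a charge of -0.29 e at the reactant end of the path, and the saddle point has O2 with a charge of -0.46 e at the transition state. The same pair of points has O3 with a charge of -0.21 e at the reactant end of the path and O3 with a charge of -0.30 e at the transition state. Bond orders at the saddle point come next. The bond order of N1-O3 at the transition state, 0.36, is smaller than that of C7-C5, 0.84, and the bond order of C4-O2 at the transition state, 0.21, is smaller than that of N1-O3, 0.36. The question of how far each bond has come remains. N1-O3 has made 65% of its change in bond order at the transition state, and C4-O2 has made 78% of its change in bond order. The forecast that N1-O3 would lead does not hold by this measure: C4-O2 is further along. C7-N1 has made 15% of its change in bond order, and C7-C5 has made 20% of its change in bond order. The four forming and breaking bonds have made 44% of their change in bond order on average. The blind forecast that the transition state would be central holds: the saddle point is central.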